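Here is the reaction we are taking apart today: `Fc1ccccc1[C:8]#[N+:3][S-:7].C[C:2]#[C:6]Br>>C[c:2]1[s:7][n:3][c:8](-c2ccccc2F)[c:6]1Br`. Start with the bonds. Two have to be made, C8-C6 and S7-C2, and you will find nothing on the drawing that has to be broken outright. What happens to the rest? C8-N3 is drawn as a triple bond in `Fc1ccccc1C#[N+][S-]`, C6-C2 is drawn as a triple bond in `CC#CBr`, and in `Cc1snc(-c2ccccc2F)c1Br` both stand as bonds of a ring.

Now read the left-hand partner atom by atom. C8 carries a benzene ring with a fluorine on the carbon next to the point of attachment, N3 bears a formal plus charge, and S7 bears a formal minus charge, so what you have is a nitrile sulfide, with C8, N3 and S7 in a row. The right-hand partner is an alkyne: C2 carries a methyl group and C6 carries a bromine. Which atoms of the row meet the alkyne? The two ends, C8 and S7. And which end goes to which alkyne carbon? The labels tell you: C8 joins C6, the carbon with the bromine, and S7 joins C2, the carbon with the methyl group.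

Count the ring in the product: C2, S7, N3, C8, C6, five atoms, and the sulfur-nitrogen link of the row stays inside it. Every atom of both partners stays in the product, so nothing leaves, and the two formal charges of the nitrile sulfide are gone from the drawing. You can read the substituents straight off: bromine on C6, beside C8 with its fluorinated benzene ring, and methyl on C2, beside S7. How high is the barrier on the way to C8-C6 and S7-C2?

Each number in a solvent rests on single points at the gas-phase geometries, in electronic energy at B3LYP-D3(BJ)/def2-SVP, and is set against the gas phase; the barrier is counted from the complex of the two partners; up to 0.5 kcal/mol counts as about the same. The calculation gives a barrier of 17.8 kcal/mol in the gas phase. With the conductor-like model, acetonitrile raises the barrier by 0.7 kcal/mol; toluene raises it by 0.3 kcal/mol: the second counts as about the same as in the gas phase. With SMD, acetonitrile raises the barrier by 0.8 kcal/mol; toluene raises it by 0.6 kcal/mol. For each solvent the two continuum models, the conductor-like one and SMD, give barriers within 0.5 kcal/mol of each other. Charges are IAO charges. The labelled atoms are C8, N3 and S7 of the nitrile sulfide row and C2 and C6 of the alkyne; at them C8-C6 and S7-C2 form, and the triple bonds C8-N3 and C6-C2 become ring bonds. At the transition state the labelled atoms bear about as much charge, signs aside, as at the reactant end of the path. Take 100 steps computed alike whose labelled atoms bear about as much charge, signs aside, at the transition state: acetonitrile in the conductor-like model lowers the barrier in 47 of them, leaves it about the same in 35 and raises it in 18; this step is among the 18 with the higher barrier; in SMD acetonitrile raises this step's barrier.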